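Asked: which bonds change when the two molecules of this step meet, and what does each reacting atom bear in the product?

As drawn, `[CH:9]#[N+:8][CH2-:7].C[C:5]#[C:1]c1cccnc1>>C[C:5]1=[C:1](c2cccnc2)[CH:9]=[N:8][CH2:7]1` has one hydrogen on C9, two hydrogens on C7, a methyl group on C5 and a pyridine ring on C1. As drawn, from left to right, this step is a 1,3-dipolar cycloaddition of a nitrile ylide to an alkyne.

The ylide is a chain of three heavy atoms: C9, N8 and C7. C9 is the terminal carbon, joined by a triple bond to N8, and its hydrogen is its one other substituent. N8 stands in the middle and bears the formal positive charge. C7 is a methylene end, bonded to N8 by a single bond, and it bears the formal negative charge. The ylide carries no further group, and its two ends are C9 and C7.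

The alkyne is internal: C1 and C5 are joined by a triple bond, and each holds one group. The pyridine ring on C1 is attached through a ring carbon, and one ring carbon stands between that carbon and the ring nitrogen. The ring nitrogen takes no part in the bonds that change.

Two bonds form. C9-C1 joins the hydrogen-bearing end of the ylide to the alkyne carbon with the pyridine ring, and C7-C5 joins the methylene end to the alkyne carbon with the methyl group. C1-C5, a triple bond in the alkyne, drops to a double bond. The triple bond of the ylide appears as a double bond in the product, and both formal charges are gone.

The product holds a new five-membered ring. C1 keeps the pyridine ring, C5 keeps the methyl group, C9 keeps its hydrogen, and C7 is a ring methylene group.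

Both barriers count from the separated molecules, at B3LYP-D3(BJ)/def2-SVP in the gas phase, with geometries and harmonic frequencies of that level; in this class two molecules meet at the saddle point. Zero-point energy is what a molecule's vibrations keep at absolute zero; a barrier takes in its change from starting point to saddle point. 9.3 kcal/mol in electronic energy, 10.4 kcal/mol with zero-point energy: a correction of +1.1 kcal/mol. 31 reactions counted for the class: a median correction of +0.7 kcal/mol, four in five between +0.4 kcal/mol and +1.1 kcal/mol. Adding 0.7 kcal/mol to the electronic barrier of each of these reactions gave the one with zero-point energy to within 0.4 kcal/mol in at least four cases in five: the margin to keep. 9.3 kcal/mol plus 0.7 kcal/mol makes 10.0 kcal/mol; computed: 10.4 kcal/mol; the gap, 0.4 kcal/mol, lies inside the margin.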